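For the step `c1c([C@@H]2C(=C(C)NC3=C2C(C(C)(C)CC3)=O)C(OCC(C)C)=O)c[c:7]c(OC[CH:4]=[CH2:3])c1C(F)(F)F>>CC(C)COC(C1=C(C)NC2CCC(C(C=2[C@@H]1c1cc(C(F)(F)F)c2[c:7](c1)[C@@H:4]([CH2:3])CO2)=O)(C)C)=O`, which bonds change, what does the transition state look like, and how high is the barrier?

C4-C7 forms, and C3-C4 becomes single; no bond breaks in the drawing. In the reactant, C7 is the aryl carbon drawn with an open valence, and it stands next to the ring carbon that bears the oxygen. That oxygen leads through a methylene carbon to C4, the inner alkene carbon of the allyl group, and C3 is the methylene end of that group. The trifluoromethyl group stands on the other neighbour of the oxygen-bearing carbon, and the nitrogen-containing bicyclic unit with the ester group stands para to the oxygen. In the product, C4 carries C7, C3 and the methylene carbon next to the oxygen, while C3 is a methylene end outside the new ring and has the open valence. The step is a closure of a five-membered ring by an aryl radical at an allyl group.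

How long is the forming bond at the transition state, and how much has the alkene bond stretched there? The transition state has C4-C7 at 2.32 Å at the transition state and a C3-C4 distance of 1.34 Å at the saddle. The two minima on either side have C3-C4 at 1.32 Å at the path's start and a C3-C4 distance of 1.48 Å at the path's end. The new bond itself has a C4-C7 length of 1.52 Å at the path's end.

How high is the barrier to this closure, and where does the step finish? On the energies, gas-phase free energy (low modes treated after Grimme, 1 atm and 298 K) is meant, measured from the starting minimum. OrbMol v2 (a neural network potential) yielded the energies and structures. The closure faces a 3.2 kcal/mol barrier. The step comes with a reaction energy of -33.3 kcal/mol, between the minima at either end. The barrier belongs to one starting conformer. The potential mimics ωB97M-V/def2-TZVPD.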